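Which bonds change when this nitrile sulfide meets this alkyne, and how high is the barrier?

Begin with the groups that sit on the reacting atoms, which can be read straight off the drawing: `Fc1cc(F)cc([C:4]#[N+:3][S-:7])c1.CC(C)(C)[C:9]#[CH:6]>>CC(C)(C)[c:9]1[c:4](-c2cc(F)cc(F)c2)[n:3][s:7][cH:6]1`.

The step drawn here, read from left to right, is a 1,3-dipolar cycloaddition of a nitrile sulfide to an alkyne.

Take the nitrile sulfide, `Fc1cc(F)cc([C:4]#[N+:3][S-:7])c1`. Its reacting atoms form a chain: C4, N3, S7. C4 is triply bonded to N3, N3 carries a formal positive charge and S7 carries a formal negative charge. Beyond the chain, C4 bears a benzene ring with two fluorine atoms, each separated by one further ring carbon from the ring carbon attached to C4. N3 has two neighbours, C4 and S7, and S7 has N3 as its sole neighbour.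

The other molecule, `[CH:6]#[C:9]C(C)(C)C`, is a terminal alkyne, with C9 and C6 joined by a triple bond. C9 bears a tert-butyl group, a carbon with three methyl groups on it. C6 bears one hydrogen atom.

Now the bonds. Two bonds form. C4-C9 joins the nitrile carbon to the alkyne carbon that carries the tert-butyl group. S7-C6 joins the sulfur to the alkyne carbon that carries the hydrogen. C4-N3 and C9-C6, each drawn triple in the reactants, both stand as ring bonds in the product.

The product, `CC(C)(C)[c:9]1[cH:6][s:7][n:3][c:4]1-c1cc(F)cc(F)c1`, holds a new five-membered ring of C4, N3, S7, C6 and C9, and its formal charges are gone. In that ring C4 bears the difluorophenyl group, C9 bears the tert-butyl group and C6 keeps its hydrogen.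

Counted from the separated molecules; in this class two molecules meet at the saddle point; all at B3LYP-D3(BJ)/def2-SVP in the gas phase, the geometries and harmonic frequencies too. Added here is the change in zero-point energy, the energy that a molecule's vibrations keep even at absolute zero. The barrier goes from 11.9 kcal/mol in electronic energy to 12.5 kcal/mol with zero-point energy: by +0.6 kcal/mol. 337 reactions of the class are counted: their median correction is +0.5 kcal/mol, and four of five run from +0.3 kcal/mol to +0.8 kcal/mol. What to try on a further reaction of the class: add 0.5 kcal/mol, allow a margin of 0.3 kcal/mol; at least four cases in five stayed inside that. Here: 11.9 kcal/mol plus 0.5 kcal/mol makes 12.4 kcal/mol, against 12.5 kcal/mol computed: 0.1 kcal/mol apart, inside the margin.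

How often such an estimate holds was counted on some computed cases of the class; for further cases it may hold less often.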